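The drawing comes first, and it can be trusted as far as it goes. The fluoro member is `F/[CH:9]=[CH:8]/[CH:7]=[CH2:5].O=C1C=CC(=O)[CH:6]=[C:2]1Br>>O=C1C=CC(=O)[C@@H:6]2[CH2:5][CH:7]=[CH:8][C@@H:9](F)[C@:2]12Br`. The methyl member has the diene `[CH2:5]=[CH:7]/[CH:8]=[CH:9]/C` in place of `[CH2:5]=[CH:7]/[CH:8]=[CH:9]/F`, with the same dienophile `O=C1C=CC(=O)[C:2](Br)=[CH:6]1`. Two bonds form: C5-C6 and C9-C2. C5 is a methylene end, and C6 carries a hydrogen. The varied group stands on C9, itself a reacting atom, and C9 bonds to C2, the carbon that holds the bromine atom. Nothing else differs between the two members.

What has to be known, then, is what one group on C9 does to the barrier. The forecaster reasoned that the methyl group would raise the diene's filled frontier level and strengthen its interaction with the dienophile. The forecaster argued that fluorine would lower that level and make C9 less nucleophilic. That should weaken the interaction with C2. Fluorine's small size might help the fluoro member, but the forecaster judged that its electronic effect would outweigh this help. On balance the methyl diene should reach the transition state more easily. The forecaster also guessed a size for the gap between the two barriers.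

The level here is ωB97M-V/def2-TZVP//B3LYP-D3(BJ)/def2-SVP in the gas phase and the kind of energy electronic energy, save where another is named; a barrier is measured from the separated molecules. Each member's transition state is the exo one; the endo paths are not compared here. The blind forecast that the methyl member would have the lower barrier holds: the barrier in electronic energy above the separated molecules at ωB97M-V/def2-TZVP//B3LYP-D3(BJ)/def2-SVP in the gas phase for the methyl member, 14.5 kcal/mol, is lower than that for the fluoro member, 17.0 kcal/mol. On the size of the gap, the blind forecast of 1.5 kcal/mol for the gap by which the methyl member would lie below the other, both barriers taken in electronic energy above the separated molecules at ωB97M-V/def2-TZVP//B3LYP-D3(BJ)/def2-SVP in the gas phase, came out 1.0 kcal/mol too small, which counts as a hit. Going from methyl to fluorine on C9, the barrier in electronic energy above the separated molecules at ωB97M-V/def2-TZVP//B3LYP-D3(BJ)/def2-SVP in the gas phase of the fluoro member lies 2.5 kcal/mol above that of the methyl member.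

A gap between two barriers says nothing yet about the transition states themselves, so each one has to be looked at. The bond orders are of Wiberg's kind, in the IAO basis and the charges are IAO charges, at B3LYP-D3(BJ)/def2-SVP. The bond to question is the one that holds the changed atom. How far has C9-C2 come? The share of its change in bond order that C9-C2 has made at the transition state of the fluoro member, 27%, is larger than that at the transition state of the methyl member, 19%. And the bond at the other end of the diene? The share of its change in bond order that C5-C6 has made at the transition state of the methyl member, 51%, is larger than that at the transition state of the fluoro member, 45%. Which bond is further along within each member? At the transition state of the methyl member, C9-C2 is less advanced than C5-C6, and at the transition state of the fluoro member, C9-C2 is less advanced than C5-C6. How far along the path do these structures stand? The transition state is early in both members.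

What charge sits on the atom that carries the change? The charge on C9 at the transition state of the methyl member, -0.06 e, is more negative than that at the transition state of the fluoro member, 0.19 e. And on the remaining reacting atoms? There, the two members are about the same in the charge on C5, the charge on C6 and the charge on C2, all at the transition state.

Where does the step end? The reaction energy in electronic energy between the separate, relaxed molecules of the two sides at ωB97M-V/def2-TZVP//B3LYP-D3(BJ)/def2-SVP in the gas phase for the fluoro member, -44.7 kcal/mol, is lower than that for the methyl member, -43.2 kcal/mol. One check remains: what do the barriers look like with the energy taken at the level of the geometry? The barrier in electronic energy above the separated molecules at B3LYP-D3(BJ)/def2-SVP in the gas phase for the methyl member, 6.7 kcal/mol, is lower than that for the fluoro member, 10.8 kcal/mol.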